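The bonds at stake in `[CH:2]#[N+:9][S-:3].C1C[CH:4]=[CH:5]C1>>C1C[C@@H:4]2[CH:2]=[N:9][S:3][C@@H:5]2C1` are four. C2-C4 forms and S3-C5 forms, and no bond breaks outright: C2-N9 drops to a double bond, and C4-C5 drops to a single bond.

What does each partner bring to these changes? `[CH:2]#[N+:9][S-:3]` is an open chain of three heavy atoms. C2 carries one hydrogen and a triple bond to N9, N9 bears a positive formal charge, and S3 at the other end bears a negative one. `[CH:5]1=[CH:4]CCC1` is cyclopentene, a five-membered ring of three methylene groups and the two alkene carbons C4 and C5.

Which atom meets which? The two ends of the chain are the atoms that take new partners: C2 bonds to C4, and S3 bonds to C5. N9 takes no new neighbour and stays between C2 and S3. C4 and C5 are equivalent in `C1=CCCC1`, so the labels only mark which alkene carbon meets which end of the chain.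

What comes out? In `[CH:2]1=[N:9][S:3][C@@H:5]2CCC[C@H:4]12` a new five-membered ring runs C2, N9, S3, C5, C4 and back to C2. It shares the C4-C5 bond with the original carbon ring, so the product is two fused five-membered rings. C2 keeps its hydrogen and is now joined to N9 by a double bond and to C4 by a single one. S3 holds two single bonds, to N9 and C5. N9 and S3 bear no formal charge in this structure. C4 and C5 each keep one hydrogen and are stereocentres as drawn.

How high is the saddle point on the way to this product?

Energies are electronic, at B3LYP-D3(BJ)/def2-SVP; the barrier is counted from the complex of the two partners; each number in a solvent rests on single points at the gas-phase geometries and is set against the gas phase; 0.5 kcal/mol or less counts as about the same. For this saddle point the calculation gives a barrier of 8.0 kcal/mol in the gas phase.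

Acetonitrile raises the barrier by 1.6 kcal/mol in the conductor-like model and raises it by 1.8 kcal/mol in SMD. Toluene raises the barrier by 0.9 kcal/mol in the conductor-like model and raises it by 1.0 kcal/mol in SMD. In the conductor-like model the barrier comes out 0.7 kcal/mol higher in acetonitrile than in toluene.

By charge is meant the IAO charge. The labelled atoms are C2, N9 and S3 of the open chain and C4 and C5 of the ring; at them C2-C4 forms, S3-C5 forms, C2-N9 drops to a double bond and C4-C5 drops to a single bond. The labelled atoms bear about as much charge, whatever its sign, at the transition state as at the reactant end of the path. Take 100 steps computed alike whose labelled atoms bear about as much charge, signs aside, at the transition state: acetonitrile in the conductor-like model lowers the barrier in 48 of them, leaves it about the same in 35 and raises it in 17; this step is among the 17 with the higher barrier; in SMD acetonitrile raises this step's barrier.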